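Start with the drawing, the diene `Fc1ccc([C:8]([CH:5]=[CH2:2])=[CH2:7])cc1` and the dienophile `O=[N+]([O-])[CH:6]=[CH2:9]`. On the diene, the aryl ring carrying the fluorine sits on C8, an inner carbon. Next to it stands C5, the other inner carbon, which carries a single hydrogen. The two outer ends are bare methylene carbons: C7 is joined to C8, and C2 is joined to C5. On the dienophile, the nitro group sits on C6, and C9 is the methylene end. A six-membered ring has to close, and whichever way it closes, two bonds form between the two molecules. C5-C8 rises to a double bond in the product. C2-C5 and C8-C7 each drop to a single bond, and so does C6-C9.

The fork lies in which end meets which. In `Fc1ccc([C:8]([CH:5]=[CH2:2])=[CH2:7])cc1.O=[N+]([O-])[CH:6]=[CH2:9]>>O=[N+]([O-])[C@H:6]1[CH2:2][CH:5]=[C:8](c2ccc(F)cc2)[CH2:7][CH2:9]1`, C2-C6 and C7-C9 form, and the nitro carbon C6 ends up across the ring from the aryl carbon C8. That pairing is called para. In `Fc1ccc([C:8]([CH:5]=[CH2:2])=[CH2:7])cc1.O=[N+]([O-])[CH:6]=[CH2:9]>>O=[N+]([O-])[C@H:6]1[CH2:7][C:8](c2ccc(F)cc2)=[CH:5][CH2:2][CH2:9]1`, C2-C9 and C7-C6 form, and C7 stands between C6 and C8 in the ring. That pairing is called meta. Each pairing comes in an endo and an exo form, named by the nitro group, which gives four paths from the same two molecules. On all four, the reacting atoms form a ring of six atoms at the transition state. How long is each new bond at that point? How high is each barrier? Does the pairing or the shape separate the paths?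

Follow the exo para path to its saddle point, and the optimised structure has 2.55 Å for C2-C6 and 2.08 Å for C7-C9 at the transition state of the exo para path. To judge how far these bonds have come, note that bond orders are Wiberg bond orders in the IAO basis, at B3LYP-D3(BJ)/def2-SVP; on that scale, the two forming bonds have made 32% of their change in bond order on average at the transition state of the exo para path. Turning to the endo meta path, the structure has 2.14 Å for C2-C9 and 2.43 Å for C7-C6 at the transition state of the endo meta path, and the two forming bonds have made 32% of their change in bond order on average. The endo para path comes to 2.51 Å for C2-C6 and 2.10 Å for C7-C9 at the transition state of the endo para path, and the two forming bonds have made 32% of their change in bond order on average. The exo meta path has 2.15 Å for C2-C9 and 2.41 Å for C7-C6 at the transition state of the exo meta path, and the two forming bonds have made 33% of their change in bond order on average.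

Now the energies, where all four paths start from the same two molecules: unless the sentence names something else, read every energy as electronic energy at ωB97M-V/def2-TZVP on geometries from B3LYP-D3(BJ)/def2-SVP in the gas phase and every barrier as measured from the separated molecules. Taking the paths in the same turn, the calculation comes to a barrier on the exo para path of 14.1 kcal/mol in electronic energy above the separated molecules at ωB97M-V/def2-TZVP//B3LYP-D3(BJ)/def2-SVP in the gas phase. Next stands a barrier on the endo meta path of 13.1 kcal/mol in electronic energy above the separated molecules at ωB97M-V/def2-TZVP//B3LYP-D3(BJ)/def2-SVP in the gas phase. Then comes a barrier on the endo para path of 12.0 kcal/mol in electronic energy above the separated molecules at ωB97M-V/def2-TZVP//B3LYP-D3(BJ)/def2-SVP in the gas phase. The remaining path has a barrier on the exo meta path of 14.5 kcal/mol in electronic energy above the separated molecules at ωB97M-V/def2-TZVP//B3LYP-D3(BJ)/def2-SVP in the gas phase. The series has a range of 2.5 kcal/mol between the lowest and the highest value of the barrier in electronic energy above the separated molecules at ωB97M-V/def2-TZVP//B3LYP-D3(BJ)/def2-SVP in the gas phase in the series.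

Between the two endo paths, the endo para path is favoured over the endo meta path, of the paths computed. Going from the endo meta path to the endo para path lowers the barrier in electronic energy above the separated molecules at ωB97M-V/def2-TZVP//B3LYP-D3(BJ)/def2-SVP in the gas phase by 1.1 kcal/mol, from 13.1 kcal/mol to 12.0 kcal/mol. Set side by side, the barrier in electronic energy above the separated molecules at ωB97M-V/def2-TZVP//B3LYP-D3(BJ)/def2-SVP in the gas phase on the exo para path, 14.1 kcal/mol, and that on the endo meta path, 13.1 kcal/mol, are about the same. For the two exo paths, the barrier in electronic energy above the separated molecules at ωB97M-V/def2-TZVP//B3LYP-D3(BJ)/def2-SVP in the gas phase on the exo meta path, 14.5 kcal/mol, and that on the exo para path, 14.1 kcal/mol, are about the same.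

What of the products, the two ring isomers and their endo and exo routes? In rising order of the reaction energy in electronic energy between the separate, relaxed molecules of the two sides at ωB97M-V/def2-TZVP//B3LYP-D3(BJ)/def2-SVP in the gas phase: the endo meta path, -52.3 kcal/mol, and the exo meta path, -52.2 kcal/mol, and the endo para path, -52.0 kcal/mol, and the exo para path, -52.0 kcal/mol, about the same.

That leaves the transition states themselves. Which new bond has come further on the para paths? C7-C9 is further along than C2-C6 at the transition state of the exo para path, and C7-C9 is further along than C2-C6 at the transition state of the endo para path. How evenly do the two new bonds form on each path? In rising order of the synchronicity at the transition state: the endo para path, 0.65, and the exo para path, 0.65, about the same; the endo meta path, 0.76, and the exo meta path, 0.80, about the same. And where do these saddle points stand on the way from the two molecules to the ring? The transition state is early in all four paths.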